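`CC/[CH:3]=[N+:2](/C)[O-:8].COC(=O)[CH:6]=[CH2:7]>>CC[C@H:3]1[N:2](C)[O:8][C@H:6](C(=O)OC)[CH2:7]1`

`CC/[CH:3]=[N+:2](/C)[O-:8].CC(=O)N[CH:6]=[CH2:7]>>CC[C@@H:3]1[N:2](C)[O:8][C@@H:6](NC(C)=O)[CH2:7]1`

Read from left to right, both reactions drawn here are of one class: each is a 1,3-dipolar cycloaddition of a nitrone to an alkene.

In the methoxycarbonyl member and the acetamido member alike, one partner is the same nitrone: C3 carries an ethyl group and a hydrogen and is doubly bonded to N2, which carries a methyl group and O8, with a formal positive charge on N2 and a formal negative charge on O8. The other partner in each is a monosubstituted alkene with the double bond C7-C6, in which C7 is a terminal methylene carbon and C6 carries the substituent. The same changes are drawn in both reactions. The new bond C3-C7 forms between the nitrone carbon and the methylene end, and the new bond O8-C6 forms between the nitrone oxygen and the substituted alkene carbon. C3-N2 drops to a single bond, C7-C6 drops to a single bond, and no bond is drawn as breaking. The one group that is changed stands directly on C6, an atom that receives a new bond. In the methoxycarbonyl member it is attached through its carbonyl carbon; in the acetamido member it is attached through its nitrogen. Each product is a saturated five-membered ring, running N2, O8, C6, C7, C3, with the methyl group on N2, the ethyl group on C3 and the varied group on C6.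

For either member a barrier is the height above the separated molecules; gaps of 1.0 kcal/mol or less are left uncalled; one set of geometries, from B3LYP-D3(BJ)/def2-SVP, serves both kinds of energy, and the harmonic frequencies come from there too; the numbers compared are barriers at B3LYP-D3(BJ)/def2-SVP in the gas phase; a zero-point-corrected energy holds the electronic energy and the zero-point energy of the harmonic vibrations. The methoxycarbonyl member's barrier stands at 2.4 kcal/mol and the acetamido member's at 7.9 kcal/mol in electronic energy, a gap of 5.5 kcal/mol with the methoxycarbonyl member as the lower. In the zero-point-corrected energy the calculation gives 3.9 kcal/mol for the methoxycarbonyl member and 9.9 kcal/mol for the acetamido member; between the two lies a gap of 6.0 kcal/mol, the methoxycarbonyl member being the lower. With the change of the kind of energy the methoxycarbonyl member's barrier moves by +1.5 kcal/mol and the acetamido member's by +2.0 kcal/mol: the gap (the acetamido member's barrier less the methoxycarbonyl member's) goes from +5.5 kcal/mol to +6.0 kcal/mol and so moves by 0.5 kcal/mol. For the 348 pairs counted in this class, which 443 reactions make up, the median size of a barrier's move is 1.5 kcal/mol, that of a gap's move 0.2 kcal/mol; 0.5 kcal/mol or less is the move of eight gaps in ten; taken over the 252 pairs whose gap is called in electronic energy: the same order in the zero-point-corrected energy in 241, the other order in none, too close to call in 11; this pair is one of those counted. Should a further pair of this class come up, the gap in electronic energy carries over to the zero-point-corrected energy as it is, within 0.5 kcal/mol in eight cases of ten; a single barrier is another matter: its median move, 1.5 kcal/mol, is at least twice the gap's, 0.2 kcal/mol; what is counted is what the change of the kind of energy does to a pair's gap, not the error of the harmonic treatment. This pair's gap moves by 0.5 kcal/mol, within the allowance of 0.5 kcal/mol; and the order stands: the lower barrier is the methoxycarbonyl member's in electronic energy and in the zero-point-corrected energy.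

How often such an estimate holds was counted on some computed cases of the class; for further cases it may hold less often.

B3LYP-D3(BJ)/def2-SVP puts the electronic barriers too low: on the same geometries ωB97M-V/def2-TZVP gives 9.3 kcal/mol for the methoxycarbonyl member and 15.0 kcal/mol for the acetamido member.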